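Which bonds change when the four-membered ring of this molecule opens, and how does the step stand among the others of its class? In `CO[C@@H:7]1[C:3](=O)[CH:9]=[C:4]1c1ccc(Br)cc1>>CO/[CH:7]=[C:4](\c1ccc(Br)cc1)[CH:9]=[C:3]=O`, a methoxy group sits on C7, a para-bromophenyl group on C4, and a carbonyl oxygen on C3, which lies between C7 and C9. The step drawn here, read from left to right, is an electrocyclic ring opening of a cyclobutenone to a vinylketene. On the left stands a ring of four carbons that holds a ketone and one ring double bond. C7 also bears one hydrogen and is the one stereocentre drawn, C9 bears one hydrogen, and C4 bears none. On the right stands an isomer, an open chain that runs C7, C4, C9, C3 and ends in the oxygen on C3. C3-C7 breaks, and no new bond joins atoms that were apart in the reactant. C4-C7 rises to a double bond, C9-C4 drops to a single bond, and C3-C9 rises to a double bond. In the product C7 is a doubly bonded carbon that carries the methoxy group, and the drawing has no stereocentre. C3 carries two double bonds, one to its oxygen and one to C9, and is the ketene carbon. All energies are electronic energies in the gas phase; reaction energies are differences between the reactant and the product, each at its lowest located minimum; the geometries come from B3LYP-D3(BJ)/def2-SVP and stay the same at both levels. For this step the calculation gives a reaction energy of -0.7 kcal/mol at B3LYP-D3(BJ)/def2-SVP and of 1.3 kcal/mol at ωB97M-V/def2-TZVP, a shift of +2.0 kcal/mol; the reaction energy's sign turns between the two levels. Among the 919 steps counted for this class, the same change of level shifts the reaction energy by +2.6 kcal/mol in the median, by +1.2 kcal/mol to +4.1 kcal/mol in eight of ten; this step is among those counted and lies inside that span. For a further step of this class, add 2.6 kcal/mol to the value at B3LYP-D3(BJ)/def2-SVP, and the result estimates that step's reaction energy at ωB97M-V/def2-TZVP, give or take 1.5 kcal/mol, as far as that span reaches from the median; the margin tells how well the one level can stand in for the other in this class, not how accurate either is. This step by the rule: -0.7 kcal/mol plus 2.6 kcal/mol comes to 1.9 kcal/mol; the calculation at ωB97M-V/def2-TZVP has 1.3 kcal/mol; the two values lie 0.6 kcal/mol apart, inside the margin.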